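Two bonds have to be made in `N#CC[C:3](CC#N)=[S+:8][O-:7].FC(F)(F)C[C:4]#[CH:2]>>N#CC[C:3]1(CC#N)[S:8][O:7][CH:2]=[C:4]1CC(F)(F)F`: C3-C4 and O7-C2. Two further bonds change as drawn: C3-S8 drops to a single bond, and C4-C2 drops to a double bond. Both links survive, so nothing breaks as drawn, and the two partners end as one molecule that holds every atom of both.

In `N#CC[C:3](CC#N)=[S+:8][O-:7]`, C3 carries two cyanomethyl groups and is double-bonded to S8, and S8 carries O7. The drawing puts a formal positive charge on S8 and a formal negative charge on O7. This gives a chain of three atoms, C3, S8 and O7, with C3 and O7 as its ends. In `[CH:2]#[C:4]CC(F)(F)F`, C4 and C2 are joined by a triple bond; C4 carries the trifluoroethyl group and C2 carries the terminal hydrogen. The two ends of the chain therefore have to meet the two ends of the triple bond. The drawn product pairs them one way: C3 bonds to C4, the substituted alkyne carbon, and O7 bonds to C2, the carbon with the hydrogen. At the saddle point, the reacting atoms form a ring of five atoms.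

The product `N#CC[C:3]1(CC#N)[S:8][O:7][CH:2]=[C:4]1CC(F)(F)F` contains a five-membered ring that runs C3, S8, O7, C2, C4 and back to C3. In it, C3 has four neighbours: S8, C4 and the methylene carbons of its two cyanomethyl groups. S8 stands between C3 and O7, and neither S8 nor O7 carries a formal charge. C2 keeps its hydrogen and C4 keeps the trifluoroethyl group. The two cyano groups and the trifluoromethyl group appear unchanged in the product.

No structure was relaxed in a solvent: each number there rests on single points at the gas-phase geometries and is set against the gas phase; energies are electronic, at B3LYP-D3(BJ)/def2-SVP, the barrier counted from the complex of the two partners; 0.5 kcal/mol or less counts as about the same. The calculation gives this cycloaddition a barrier of 21.4 kcal/mol in the gas phase. With the conductor-like model, acetonitrile raises the barrier by 0.9 kcal/mol; toluene raises it by 0.5 kcal/mol: the second counts as about the same as in the gas phase. With SMD, acetonitrile raises the barrier by 0.5 kcal/mol; toluene raises it by 0.7 kcal/mol: the first counts as about the same as in the gas phase. The conductor-like model and SMD lie within 0.5 kcal/mol of each other in the barrier, for each solvent. By charge is meant the IAO charge. The labelled atoms are C3, the carbon bearing both cyanomethyl groups, S8 and O7 of the sulfur-oxygen unit, C4, the alkyne carbon bearing the trifluoroethyl group, and C2, the alkyne carbon bearing the hydrogen; at them C3-C4 and O7-C2 form, C3-S8 drops to a single bond and C4-C2 drops to a double bond. At the transition state the labelled atoms bear 0.44 e less charge, signs aside, than at the reactant end of the path. Of every 100 steps computed alike whose labelled atoms bear over 0.10 e less charge, signs aside, at the transition state, acetonitrile in the conductor-like model lowers the barrier in 31, leaves it about the same in 35 and raises it in 34: this step is one of the 34 with the higher barrier; in SMD acetonitrile leaves this step's barrier about the same. The def2-SVP basis is too small for the bonds of oxidised sulfur. This step's gas-phase barrier is better taken from ωB97M-V/def2-TZVP, which on the same geometries gives 29.2 kcal/mol.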